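For the reaction `O=[S:7]1(=O)[CH2:6][CH:2]=[C:9](c2cccnc2)[CH2:5]1>>O=[S:7]=O.c1cncc([C:9]([CH:2]=[CH2:6])=[CH2:5])c1`, which bonds change, and how high is the barrier?

The sulfonyl sulfur S7 stands in a five-membered ring and carries two oxygens, and its two ring neighbours are the methylene carbons C5 and C6. Read round the ring, the atoms run S7, C6, C2, C9, C5. C6 is bonded to C2, a ring carbon with one hydrogen, and C5 is bonded to C9, the ring carbon that bears the pyridyl group. C2 and C9 share the one carbon-carbon double bond of the ring. The pyridyl group is joined to C9 through a carbon of the pyridine ring, with one ring carbon between that point and the ring nitrogen. The two sides of the sulfur therefore differ: C5 has the substituted alkene carbon beside it, and C6 has the alkene carbon that bears hydrogen.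

The products are sulfur dioxide, `O=[S:7]=O`, and the diene `[CH2:6]=[CH:2][C:9](=[CH2:5])c1cccnc1`, and none of these structures bears a formal charge. C6-S7 breaks and C5-S7 breaks, which frees S7 with both of its oxygens. C6-C2 rises to a double bond and C9-C5 rises to a double bond, while C2-C9 drops to a single bond. Two bonds break and none forms, one molecule gives two, and the five-membered ring is gone. Read along the diene, the carbons run C6, C2, C9, C5, with the former methylene carbons at the two ends and the pyridyl group on the inner carbon C9. All five changes belong to one step.

No structure was relaxed in a solvent: each number there rests on single points at the gas-phase geometries and is set against the gas phase; energies are electronic, at B3LYP-D3(BJ)/def2-SVP, the barrier counted from the minimum at the reactant end of the path; 0.5 kcal/mol or less counts as about the same. For this step the calculation finds a barrier of 19.5 kcal/mol in the gas phase. Both breaking bonds meet at S7. In acetonitrile the conductor-like model raises the barrier by 1.7 kcal/mol and SMD raises it by 1.9 kcal/mol. The pyridyl group stays on C9 in the diene. In toluene the conductor-like model raises the barrier by 1.0 kcal/mol and SMD raises it by 1.1 kcal/mol. Of the two solvents in the conductor-like model, acetonitrile gives the higher barrier, by 0.7 kcal/mol. Charges are IAO charges. The labelled atoms are the sulfur S7 and the ring carbons C2, C5, C6 and C9 as drawn, and at them C6-S7 and C5-S7 break, C6-C2 and C9-C5 rise to double bonds, and C2-C9 drops to a single bond. At the transition state the labelled atoms bear 0.59 e less charge, signs aside, than at the reactant end of the path. In every 100 steps computed alike whose labelled atoms bear over 0.10 e less charge, signs aside, at the transition state, acetonitrile in the conductor-like model lowers the barrier in 31, raises it in 31 and leaves it about the same in 38: this step belongs to the 31 with the higher barrier; in SMD acetonitrile raises this step's barrier. On the same geometries the more reliable ωB97M-V/def2-TZVP gives this step a gas-phase barrier of 33.5 kcal/mol.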